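What happens at the atoms of this step, and what does its reaction energy come to?

Start with the drawing, `CC(C)(C)[C:6]#[N+:8][CH-:5][CH:10]=[C:4](C)[CH3:7]>>CC(C)(C)/[CH:6]=[N:8]/[CH:5]=[CH:10]\[C:4](C)=[CH2:7]`, where a tert-butyl group sits on C6 and C7 is one of two methyl groups on C4. As drawn, from left to right, this step is a [1,6] shift of hydrogen from a methyl group, cis to the dipole on the far carbon of the vinyl group, to the nitrile carbon of a C-vinyl nitrile ylide, giving a 2-azatriene.

On the left stands the ylide, an open chain with a formal positive charge on N8 and a formal negative charge on C5. A triple bond joins C6 and N8, and C6 carries no hydrogen. On the right stands the azatriene, an open chain with no formal charges.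

One bond forms and one breaks. H7-C6 is the new bond, and it places a hydrogen on C6, next to the tert-butyl group. H7-C7 breaks, and C7, a methyl group on the left, is a methylene end on the right. C7-C4 rises to a double bond. C4-C10 drops to a single bond. C10-C5 rises to a double bond. The triple bond between C6 and N8 is a double bond on the right.

The product is drawn with N8 and C4 cis across C10-C5, and with the tert-butyl group trans to C5 across the carbon-nitrogen double bond.

For both reaction energies the reactant side's energy is taken off the product side's: a difference between the reactant and the product, each at its lowest located minimum; the class is one in which one molecule becomes another; the level is B3LYP-D3(BJ)/def2-SVP in the gas phase, for geometries and harmonic frequencies too; 298.15 K, every species an ideal gas at 1 atm; the entropy term means minus the temperature times the entropy of the product side less that of the reactant side, so lost entropy shows as a plus. For this step the calculation gives a reaction energy of -22.6 kcal/mol in electronic energy and of -20.0 kcal/mol in free energy: its correction is +2.6 kcal/mol. By itself the entropy term is +2.0 kcal/mol: no molecule is gained or lost, so almost none of the free motion becomes vibration, or vibration free motion; zero-point energy and thermal enthalpy make up the other +0.6 kcal/mol of the correction. Taking every class together, over 17,607 computed steps in which one molecule becomes another, none larger than 26 non-hydrogen atoms, the corrections have their median at +0.1 kcal/mol; -1.6 kcal/mol to +3.1 kcal/mol holds four in five; where no class is known, the rule by the count of molecules adds nothing to the electronic reaction energy; keep a margin of 3.0 kcal/mol. In this one class 166 steps are counted: median correction +2.2 kcal/mol, four fifths of them between +1.3 kcal/mol and +3.2 kcal/mol; this step lies inside that range. To estimate the reaction energy in free energy of a further step of this class, add 2.2 kcal/mol to its electronic reaction energy and allow a margin of 1.0 kcal/mol, and at least four in five of the counted corrections lie that near the median; it is the correction's spread that the margin measures: how accurate the reaction energy is at this level is another matter. Here the rule by the count of molecules leaves -22.6 kcal/mol as it stands, and the calculation gives -20.0 kcal/mol: a gap of 2.6 kcal/mol, inside that rule's margin of 3.0 kcal/mol. The class's rule yields -22.6 kcal/mol plus 2.2 kcal/mol, that is -20.4 kcal/mol, and leaves 0.4 kcal/mol to the computed -20.0 kcal/mol: inside the class's margin of 1.0 kcal/mol; the nearer estimate is the class's.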